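How high is the barrier of this step, and how far does that number differ from level to level?

The step as drawn is `C[C:2](C)=[N+:8]=[N-:3].COC[C:1]#[N:5]>>COC[C:1]1=[N:5][N:3]=[N:8][C:2]1(C)C`. Two methyl groups sit on C2, the carbon of the diazo compound. Beside C2 stands N8, which carries the positive formal charge, and the end atom N3 carries the negative one. In the other molecule, C1 is the carbon of the cyano group and bears a methoxymethyl group, while N5 is the nitrogen end. The new bonds are C2-C1 and N3-N5, so a ring of five atoms closes in the product, and C2-N8 drops to a single bond while C1-N5 drops to a double bond. As drawn, from left to right, this step is a 1,3-dipolar cycloaddition of a diazo compound to a cyano group.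

The saddle point, where the reacting atoms form a ring of five atoms, and the minima on both sides were optimised at B3LYP-D3(BJ)/def2-SVP. Every other level here is a single point on those structures. What barrier belongs to each level, which reaction energy stands beside it, and what is the shift against the level of the geometry?

The setting, unless another is named: electronic energy, B3LYP-D3(BJ)/def2-SVP, the gas phase, with a barrier measured from the separated molecules. The calculation finds a barrier that comes to 12.9 kcal/mol in electronic energy above the separated molecules at B3LYP-D3(BJ)/def2-SVP in the gas phase. Beside it stands a reaction energy that comes to -16.6 kcal/mol in electronic energy between the separate, relaxed molecules of the two sides at B3LYP-D3(BJ)/def2-SVP in the gas phase.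

The first single point uses the same basis set and gives a barrier that comes to 19.9 kcal/mol in electronic energy above the separated molecules at B3LYP/def2-SVP//B3LYP-D3(BJ)/def2-SVP in the gas phase. For the two sides of the step, it gives a reaction energy that comes to -9.7 kcal/mol in electronic energy between the separate, relaxed molecules of the two sides at B3LYP/def2-SVP//B3LYP-D3(BJ)/def2-SVP in the gas phase. The dispersion term has its own entry in this account: at B3LYP-D3(BJ)/def2-SVP, in electronic energy, the D3(BJ) dispersion term lowers the barrier, counted from the separated molecules, by 7.0 kcal/mol.

A different basis set comes next, with a barrier that comes to 18.5 kcal/mol in electronic energy above the separated molecules at B3LYP/6-31G(d)//B3LYP-D3(BJ)/def2-SVP in the gas phase. Its partner is a reaction energy that comes to -12.2 kcal/mol in electronic energy between the separate, relaxed molecules of the two sides at B3LYP/6-31G(d)//B3LYP-D3(BJ)/def2-SVP in the gas phase. Going from B3LYP-D3(BJ)/def2-SVP to B3LYP/6-31G(d)//B3LYP-D3(BJ)/def2-SVP, in electronic energy in the gas phase, raises the barrier, counted from the separated molecules, by 5.6 kcal/mol.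

Three single points remain, taken one basis set after another. The first of them yields a barrier that comes to 15.6 kcal/mol in electronic energy above the separated molecules at ωB97X-D/def2-SVP//B3LYP-D3(BJ)/def2-SVP in the gas phase, and the step then carries a reaction energy that comes to -22.1 kcal/mol in electronic energy between the separate, relaxed molecules of the two sides at ωB97X-D/def2-SVP//B3LYP-D3(BJ)/def2-SVP in the gas phase. Going from B3LYP-D3(BJ)/def2-SVP to ωB97X-D/def2-SVP//B3LYP-D3(BJ)/def2-SVP, in electronic energy in the gas phase, raises the barrier, counted from the separated molecules, by 2.7 kcal/mol.

The second of them yields a barrier that comes to 15.7 kcal/mol in electronic energy above the separated molecules at ωB97X-D/6-311+G(d,p)//B3LYP-D3(BJ)/def2-SVP in the gas phase, paired with a reaction energy that comes to -20.2 kcal/mol in electronic energy between the separate, relaxed molecules of the two sides at ωB97X-D/6-311+G(d,p)//B3LYP-D3(BJ)/def2-SVP in the gas phase. Going from B3LYP-D3(BJ)/def2-SVP to ωB97X-D/6-311+G(d,p)//B3LYP-D3(BJ)/def2-SVP, in electronic energy in the gas phase, raises the barrier, counted from the separated molecules, by 2.8 kcal/mol.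

The third of them yields a barrier that comes to 18.0 kcal/mol in electronic energy above the separated molecules at ωB97X-D/def2-TZVP//B3LYP-D3(BJ)/def2-SVP in the gas phase, paired with a reaction energy that comes to -18.3 kcal/mol in electronic energy between the separate, relaxed molecules of the two sides at ωB97X-D/def2-TZVP//B3LYP-D3(BJ)/def2-SVP in the gas phase. Going from B3LYP-D3(BJ)/def2-SVP to ωB97X-D/def2-TZVP//B3LYP-D3(BJ)/def2-SVP, in electronic energy in the gas phase, raises the barrier, counted from the separated molecules, by 5.1 kcal/mol.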